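How close can a forecast made from the structures alone come to the calculation for this step?

Let us begin with what the forecaster could see, and what not. It was shown the two structures, the bonds that change, the level and the medium, and it saw no number of the calculation. No energy, no distance and no bond order was in view. So put yourself in its place and look at the step as drawn: `C/[N:8]=[CH:3]/[C:1](C1CCC1)=[CH:2]\[O:4][C:6](C)=O>>C[N:8](/[CH:3]=[C:1](/C1CCC1)[CH:2]=[O:4])[C:6](C)=O`.

As drawn, from left to right, this step is a 1,5-shift of an acyl group from oxygen to nitrogen.

Read along the chain with me, since everything starts there. In the reactant, O4 holds the acetyl carbon C6 and is also joined to C2. C2 is drawn double to C1. C1 carries the cyclobutyl ring and is joined to C3, and C3 is drawn double to N8, which carries a methyl group. In the product, the acetyl group sits on N8 and O4 has become the oxygen of an aldehyde at C2. So N8-C6 forms and O4-C6 breaks. The drawing also moves the double bonds along the chain: C3-C1 rises to a double bond, C2-O4 rises to a double bond, N8-C3 drops to a single bond and C1-C2 drops to a single bond.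

From this much, here is how the forecaster went on. The forecaster reasoned that the nitrogen lone pair would attack C6 as the bond from C6 to O4 loosened. It reasoned that the two bond changes should be coupled into one transition state in the absence of base or solvent. The forecaster pictured the forming N8-C6 bond as still long at that transition state and the breaking O4-C6 bond as moderately stretched. The forecaster reasoned that the cyclic geometry would force both distances into a similar range, and it concluded that the transition state would be central. For the energy, the forecaster reasoned that the shift would have to bend the conjugated chain out of planarity and pyramidalize the acetyl carbon. It judged that this cost would set the height of the barrier.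

Now we can go through the calculation item by item, and you can set each result beside the forecast as it comes. How high is the climb? What follows is electronic energy at ωB97M-V/def2-TZVP on geometries from B3LYP-D3(BJ)/def2-SVP in the gas phase wherever nothing else is named, with each barrier counted from the reactant at its lowest located minimum. The calculation gives a 16.6 kcal/mol barrier in electronic energy above the reactant at its lowest located minimum at ωB97M-V/def2-TZVP//B3LYP-D3(BJ)/def2-SVP in the gas phase.

The blind forecast of 27.0 kcal/mol for the barrier in electronic energy above the reactant at its lowest located minimum at ωB97M-V/def2-TZVP//B3LYP-D3(BJ)/def2-SVP in the gas phase came out 10.4 kcal/mol too high.

The step as a whole carries a reaction energy in electronic energy between the separate, relaxed molecules of the two sides at ωB97M-V/def2-TZVP//B3LYP-D3(BJ)/def2-SVP in the gas phase that comes to -2.6 kcal/mol.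

Next, the top of the path. The optimised structure there has a single imaginary frequency of 318i cm-1. N8-C6 makes up 77% of the stretching of the two forming and breaking bonds in the imaginary mode, and O4-C6 makes up 23% of the stretching of the two forming and breaking bonds in the imaginary mode.

How long are the bonds in question? Take the forming bond. The calculation locates an N8-C6 distance of 1.41 Å at the product end of the path and an N8-C6 distance of 1.84 Å at the transition state.

The forecast of 1.95 Å for N8-C6 came out 0.11 Å too long, which counts as a hit.

Now the breaking bond, where the computed structures carry an O4-C6 distance of 1.38 Å at the reactant end of the path and an O4-C6 distance of 1.56 Å at the transition state.

The forecast of 1.80 Å for O4-C6 came out 0.24 Å too long.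

That leaves the look of the transition state, and for this we need charges and bond orders. The charges are IAO charges and the bond orders are of Wiberg's kind, in the IAO basis, at B3LYP-D3(BJ)/def2-SVP. Charges come next. N8 starts with a charge of -0.27 e on N8 at the reactant end of the path and reaches a charge of -0.17 e on N8 at the transition state. O4 starts with a charge of -0.32 e on O4 at the reactant end of the path and reaches a charge of -0.35 e on O4 at the transition state. C6 starts with a charge of 0.54 e on C6 at the reactant end of the path and reaches a charge of 0.51 e on C6 at the transition state.

Then the bonds themselves. The forming and breaking bonds carry an N8-C6 bond order of 0.46 and an O4-C6 bond order of 0.67. Along the chain come a C3-C1 bond order of 1.20 and a C2-O4 bond order of 1.25, bonds drawn double in the product. Beside them stand an N8-C3 bond order of 1.66 at the transition state and a C1-C2 bond order of 1.53, bonds drawn double in the reactant.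

How far have the bonds come? N8-C6 stands at 42% of its change in bond order at the transition state, and O4-C6 stands at 32% of its change in bond order. The two forming and breaking bonds have made 37% of their change in bond order on average, with a synchronicity of 0.86 at the transition state.

The blind forecast that the transition state would be central does not hold: this is an early transition state.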